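What actually sits on the atoms that have to react? In the ring compound `O=C1CC[N+:6](=[CH2:5])[N-:7]1` the methylene carbon C5 is double-bonded to N6, the atom that bears the formal positive charge. N7 bears the formal negative charge, and it is bonded to N6 and to the carbonyl carbon of the ring. In the alkyne `c1ccc([C:9]#[CH:3])nc1` the terminal carbon C3 carries a hydrogen, while C9 carries the pyridine ring.

What has to be settled before anything else? The two ends of the ring compound, C5 and N7, must each find a carbon of the alkyne, and two pairings exist. One of them is the path called substituted carbon at carbon, drawn as `O=C1CC[N+:6](=[CH2:5])[N-:7]1.c1ccc([C:9]#[CH:3])nc1>>O=C1CC[N:6]2[CH2:5][C:9](c3ccccn3)=[CH:3][N:7]12`. There C5-C9 and N7-C3 form. The other is the path called substituted carbon at nitrogen, drawn as `O=C1CC[N+:6](=[CH2:5])[N-:7]1.c1ccc([C:9]#[CH:3])nc1>>O=C1CC[N:6]2[CH2:5][CH:3]=[C:9](c3ccccn3)[N:7]12`. There C5-C3 and N7-C9 form. On either path C5-N6 drops to a single bond, and the alkyne ends up as a carbon-carbon double bond inside the new ring.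

What would one expect from these structures alone? The forecaster reasoned that C5 would be the electrophilic end and N7 the nucleophilic end. It reasoned that the pyridyl group would put the largest lobe of the alkyne's empty orbital on C3. The forecaster thought that charge left on C9 would spread into the pyridine ring. The forecaster argued that pairing N7 with C3 and C5 with C9 would suit both the orbitals and the charges. It judged that the ring-bearing C9 would also sit more comfortably beside the small methylene carbon than beside the ring nitrogen. The forecaster expected that the substituted carbon at carbon path would have the lower barrier, and it guessed at the gap between the two.

The setting, unless another is named: electronic energy, ωB97M-V/def2-TZVP//B3LYP-D3(BJ)/def2-SVP, the gas phase, with a barrier measured from the separated molecules. On the order of the two barriers, the blind forecast that the substituted carbon at carbon path would have the lower barrier holds: the barrier in electronic energy above the separated molecules at ωB97M-V/def2-TZVP//B3LYP-D3(BJ)/def2-SVP in the gas phase on the substituted carbon at carbon path, 6.5 kcal/mol, is lower than that on the substituted carbon at nitrogen path, 7.8 kcal/mol. Now the size of the gap. The blind forecast of 2.5 kcal/mol for the gap by which the substituted carbon at carbon path would lie below the other, both barriers taken in electronic energy above the separated molecules at ωB97M-V/def2-TZVP//B3LYP-D3(BJ)/def2-SVP in the gas phase, came out 1.2 kcal/mol too large, which counts as a hit.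

How do the two paths stand against each other from the common zero? The substituted carbon at carbon path is favoured over the substituted carbon at nitrogen path, of the paths computed, and the barrier in electronic energy above the separated molecules at ωB97M-V/def2-TZVP//B3LYP-D3(BJ)/def2-SVP in the gas phase of the substituted carbon at carbon path lies 1.3 kcal/mol below that of the substituted carbon at nitrogen path. The levels tried divide on this verdict, which here belongs to ωB97M-V/def2-TZVP.

A barrier is one height on a path, so what do the structures at the top look like? Bond orders are Wiberg bond orders in the IAO basis, at B3LYP-D3(BJ)/def2-SVP. The transition state is early in both paths. What has happened to each pair of forming bonds at that point? C5-C9 stands at 31% of its change in bond order at the transition state of the substituted carbon at carbon path, and N7-C3 stands at 24% of its change in bond order. On the rival pairing the same question has this answer: C5-C3 stands at 39% of its change in bond order at the transition state of the substituted carbon at nitrogen path, and N7-C9 stands at 14% of its change in bond order. Which of those last two bonds is in front? At the transition state of the substituted carbon at nitrogen path, C5-C3 is further along than N7-C9.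

Do the two transition states differ in overall progress? The mean share of their change in bond order that the two forming bonds have made at the transition state of the substituted carbon at nitrogen path, 27%, and that at the transition state of the substituted carbon at carbon path, 27%, are about the same. And how evenly is the bond-making shared between the two new bonds on each path? The synchronicity at the transition state of the substituted carbon at carbon path, 0.88, is larger than that at the transition state of the substituted carbon at nitrogen path, 0.53.

What do the finished bicyclic products show, measured against the starting molecules? The reaction energy in electronic energy between the separate, relaxed molecules of the two sides at ωB97M-V/def2-TZVP//B3LYP-D3(BJ)/def2-SVP in the gas phase on the substituted carbon at nitrogen path, -60.1 kcal/mol, is higher than that on the substituted carbon at carbon path, -63.4 kcal/mol.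

One check remains for a sceptic: what do the barriers look like at the level that supplied the geometries? The calculation holds a barrier of 2.0 kcal/mol in electronic energy above the separated molecules at B3LYP-D3(BJ)/def2-SVP in the gas phase on the substituted carbon at carbon path. Beside it stands a barrier of 1.0 kcal/mol in electronic energy above the separated molecules at B3LYP-D3(BJ)/def2-SVP in the gas phase on the substituted carbon at nitrogen path.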